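Take a look at this reaction with me: `C[O:9][C:5][CH2:8]c1ccc(Cl)cc1>>C[O:9]/[CH:5]=[CH:8]/c1ccc(Cl)cc1`. Start on the left. C5 carries the methoxy group through O9 and, as drawn, one further bond, the one to C8. C8 carries the chlorophenyl ring and two hydrogens, and one of these is H8. On the right, the former H8 stands on C5, and C8 keeps its ring and its other hydrogen. What has to change? H8-C8 breaks, H8-C5 forms, and C8-C5 rises to a double bond. The step drawn here, read from left to right, is a 1,2-shift of hydrogen in a singlet carbene.

Now two questions for you. How high is the climb to the saddle point? And when somebody quotes a barrier for it, what exactly is being quoted? Let us fix the convention: unless something else is named, an energy here is an electronic energy at ωB97M-V/def2-TZVP on geometries from B3LYP-D3(BJ)/def2-SVP in the gas phase, and a barrier is counted from the minimum at the reactant end of the path. This step has a barrier in electronic energy above the minimum at the reactant end of the path at ωB97M-V/def2-TZVP//B3LYP-D3(BJ)/def2-SVP in the gas phase that comes to 20.2 kcal/mol.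

Now keep the structures and change the kind of energy. Zero-point energy is the energy of vibration that a molecule retains in its lowest vibrational state. With that term included, the step has a barrier in electronic energy with zero-point energy above the minimum at the reactant end of the path at ωB97M-V/def2-TZVP//B3LYP-D3(BJ)/def2-SVP in the gas phase that comes to 18.4 kcal/mol. What about enthalpy? There you find a barrier in enthalpy above the minimum at the reactant end of the path at ωB97M-V/def2-TZVP//B3LYP-D3(BJ)/def2-SVP in the gas phase that comes to 18.1 kcal/mol. Free energy is next, and the calculation places the step at a barrier in free energy (harmonic, 1 atm) above the minimum at the reactant end of the path at ωB97M-V/def2-TZVP//B3LYP-D3(BJ)/def2-SVP in the gas phase that comes to 19.4 kcal/mol. Change the treatment of the low modes, and you have a barrier in free energy (low modes after Grimme, 1 atm) above the minimum at the reactant end of the path at ωB97M-V/def2-TZVP//B3LYP-D3(BJ)/def2-SVP in the gas phase that comes to 18.9 kcal/mol. And the standard state? Here you meet a barrier in free energy (harmonic, 1 M) above the minimum at the reactant end of the path at ωB97M-V/def2-TZVP//B3LYP-D3(BJ)/def2-SVP in the gas phase that comes to 19.4 kcal/mol, and beside it a barrier in free energy (low modes after Grimme, 1 M) above the minimum at the reactant end of the path at ωB97M-V/def2-TZVP//B3LYP-D3(BJ)/def2-SVP in the gas phase that comes to 18.9 kcal/mol.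

Go back to the bare electronic energy, keep the geometries, and swap the method. The barrier in electronic energy above the minimum at the reactant end of the path in the gas phase, always with the saddle point and the minima on both sides as optimised at B3LYP-D3(BJ)/def2-SVP, comes to 18.3 kcal/mol at B3LYP-D3(BJ)/def2-SVP, 20.9 kcal/mol at B3LYP/6-31G(d), 16.3 kcal/mol at PBE0-D3(BJ)/def2-SVP, 17.5 kcal/mol at PBE0-D3(BJ)/def2-TZVP and 20.2 kcal/mol at ωB97M-V/def2-TZVP. Three of these methods can be set beside the level of the geometries, one at a time. Begin here: set against B3LYP-D3(BJ)/def2-SVP, B3LYP/6-31G(d)//B3LYP-D3(BJ)/def2-SVP raises the barrier, counted from the minimum at the reactant end of the path, by 2.6 kcal/mol, both in electronic energy in the gas phase. Next, set against B3LYP-D3(BJ)/def2-SVP, PBE0-D3(BJ)/def2-SVP//B3LYP-D3(BJ)/def2-SVP lowers the barrier, counted from the minimum at the reactant end of the path, by 2.0 kcal/mol, both in electronic energy in the gas phase. Finally, set against B3LYP-D3(BJ)/def2-SVP, PBE0-D3(BJ)/def2-TZVP//B3LYP-D3(BJ)/def2-SVP moves the barrier, counted from the minimum at the reactant end of the path, by 0.8 kcal/mol, which counts as about the same, both in electronic energy in the gas phase.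

What happens when you surround the molecule with a continuum? You have two solvents here, each with two models. Going from the gas phase to a conductor-like polarizable continuum model of acetonitrile at B3LYP-D3(BJ)/def2-SVP, in electronic energy, raises the barrier, counted from the minimum at the reactant end of the path, by 1.1 kcal/mol. With the other model of that solvent, going from the gas phase to the SMD (solvation model based on density) continuum model of acetonitrile at B3LYP-D3(BJ)/def2-SVP, in electronic energy, moves the barrier, counted from the minimum at the reactant end of the path, by 0.8 kcal/mol, which counts as about the same. Turn to the second solvent, and going from the gas phase to a conductor-like polarizable continuum model of toluene at B3LYP-D3(BJ)/def2-SVP, in electronic energy, moves the barrier, counted from the minimum at the reactant end of the path, by 0.6 kcal/mol, which counts as about the same. With its other model, going from the gas phase to the SMD (solvation model based on density) continuum model of toluene at B3LYP-D3(BJ)/def2-SVP, in electronic energy, moves the barrier, counted from the minimum at the reactant end of the path, by 0.0 kcal/mol, which counts as about the same.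

Where does the step lead?

The path ends at a reaction energy of -55.3 kcal/mol in electronic energy between the minima at the two ends of the path at B3LYP-D3(BJ)/def2-SVP in the gas phase.

The step also has a reaction energy of -49.6 kcal/mol in electronic energy between the minima at the two ends of the path at ωB97M-V/def2-TZVP//B3LYP-D3(BJ)/def2-SVP in the gas phase.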